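The question: for the step `C[C:5](=[O:9])[C@@H:1](C1OCCO1)[SiH:6](C)C>>C/[C:5]([O:9][SiH:6](C)C)=[CH:1]/C1OCCO1`, what happens along the path from one end to the other, and how high is its barrier?

Read the structures first. In the reactant `C[C:5](=[O:9])[C@@H:1](C1OCCO1)[SiH:6](C)C`, C1 carries a hydrogen, a dioxolane ring and the silyl group, and it is joined to C5. The silicon atom Si6 bears two methyl groups and a hydrogen. C5 bears a methyl group and is double bonded to O9, so the carbonyl oxygen stands next to the carbon that holds silicon. In the product `C/[C:5](=[CH:1]/C1OCCO1)[O:9][SiH:6](C)C`, O9 carries Si6 with its two methyl groups and its hydrogen, while C1 keeps its hydrogen and the dioxolane ring. Two bonds at silicon are therefore involved: Si6-O9 forms and Si6-C1 breaks. As drawn, C5-O9 drops to a single bond and C1-C5 rises to a double bond.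

The step drawn here, read from left to right, is a 1,3-shift of a silyl group from carbon to oxygen.

From these structures one would expect the oxygen lone pair on O9 to attack silicon while the bond from silicon to C1 lengthens. The forecaster reasoned that coordination of O9 to silicon would enable the departure of C1, so it expected Si6-O9 to change before Si6-C1. The forecaster argued that the gain from trading a silicon-carbon bond for a silicon-oxygen bond would be offset by the cost of the cyclic arrangement, and it judged that the transition state should be central. It expected a single transition state with no intermediate, and it expected the path to run in one stage. The forecaster judged that the silicon-carbon bond to be broken should raise the barrier and that the ease of extra coordination at silicon should lower it.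

Now the path. Unless something else is named, an energy here is an electronic energy at B3LYP-D3(BJ)/def2-SVP in the gas phase, and a barrier is counted from the minimum at the reactant end of the path. The bond orders are of Wiberg's kind, in the IAO basis and the charges are IAO charges. Take the distances from Si6 to O9 and to C1: 2% into the stretch of the path in which the bonds change, the electronic energy at B3LYP-D3(BJ)/def2-SVP in the gas phase stands at 14.9 kcal/mol above the minimum at the reactant end of the path; Si6-O9 is 2.55 Å long (bond order 0.07), Si6-C1 is 1.97 Å long (0.76).

Where does the transition state lie? The transition state comes at 52% of the stretch of the path in which the bonds change. The blind forecast that the transition state would be central holds: the two forming and breaking bonds have made 54% of their change in bond order at the transition state, on average: by that measure (under 40% early, over 60% late) it is central; where it lies on the way, in per cent of the stretch, is another measure.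

Do the two bonds at silicon change together or one after the other? Si6-O9 reaches half of its change at 50% of the stretch of the path in which the bonds change, and Si6-C1 reaches half of its change at 49% of that stretch. Si6-C1 and Si6-O9 are about equally far along at the transition state. The blind forecast that Si6-O9 would change before Si6-C1 along the path stays open: the calculation does not settle it.

How high is the barrier? The calculation finds a 30.7 kcal/mol barrier in electronic energy above the minimum at the reactant end of the path at ωB97M-V/def2-TZVP//B3LYP-D3(BJ)/def2-SVP in the gas phase. The path itself shows a 34.5 kcal/mol barrier in electronic energy above the minimum at the reactant end of the path at B3LYP-D3(BJ)/def2-SVP in the gas phase. The blind forecast of 30.0 kcal/mol for the barrier in electronic energy above the minimum at the reactant end of the path at B3LYP-D3(BJ)/def2-SVP in the gas phase lies 4.5 kcal/mol under the calculated value.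

On the shape of the profile, the blind forecast that the path would run in one stage holds: the path runs in one stage.

Si6 is the atom to watch again: 76% into the stretch of the path in which the bonds change, the electronic energy at B3LYP-D3(BJ)/def2-SVP in the gas phase stands at 26.6 kcal/mol above the minimum at the reactant end of the path; Si6-O9 is 1.82 Å long (bond order 0.60), Si6-C1 is 2.60 Å long (0.11).

At 76% of that stretch the path is not yet at its end: the energy there lies 32.4 kcal/mol above the minimum at the product end of the path. The calculation gives a reaction energy in electronic energy between the minima at the two ends of the path at B3LYP-D3(BJ)/def2-SVP in the gas phase that comes to -5.8 kcal/mol.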